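Start where nothing has yet changed. One partner is `C1O[C-:3]1[NH+:2]=[CH2:8]`: a three-membered ring of two carbons and one oxygen, whose carbon C3 carries a formal negative charge and is bonded to N2. N2 carries a formal positive charge and is drawn with a double bond to the methylene carbon C8. The other partner is ethane, `C[CH3:9]`, with H9 bonded to C9. The product is `C[CH2:9][CH2:8][NH:2][CH:3]1CO1`.

What has to happen can be read from these drawings. C9-H9 breaks. C3-H9 forms, so the hydrogen ends on the ring carbon. C8-C9 forms, so the ethyl group ends on the methylene carbon. C8-N2 drops to a single bond. That is the bookkeeping, and it says nothing about the course of events. A sceptic has several things to ask. How far apart do the reacting atoms stand at the start of the stretch in which the bonds change? Where on that stretch does the transition state lie? How high is it? Does the change come in one stage or in several? And where does the hydrogen sit once the top is passed?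

Two conventions have to be fixed to make any answer readable. On the bonding measures, the charges are IAO charges and the bond orders are of Wiberg's kind, in the IAO basis. On the energies, energies are given in electronic energy at B3LYP-D3(BJ)/def2-SVP in the gas phase, unless something else is named, and a barrier is counted from the complex of the two partners.

Now the start of the stretch. The things to look at are the distance from H9 to the ring carbon, the gap between the two carbons that are to be joined, and the bond that still holds H9 to ethane: at 1% of the stretch of the path in which the bonds change the electronic energy at B3LYP-D3(BJ)/def2-SVP in the gas phase is 6.2 kcal/mol above the complex of the two partners, with C3-H9 at 1.93 Å (bond order 0.07), C8-C9 at 2.99 Å (0.04), C9-H9 at 1.11 Å (0.88).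

The next thing to know is the location of the top. In the calculation the transition state lies at 40% of the stretch of the path in which the bonds change. How does that place look when it is judged by the bonds themselves? Here judged by how far the bond changes have come, the transition state is central. For the two bonds that share the hydrogen, C9-H9 and C3-H9 are about equally far along at the transition state.

Then the height. The computed path has a 23.6 kcal/mol barrier in electronic energy above the complex of the two partners at B3LYP-D3(BJ)/def2-SVP in the gas phase. A second treatment on the same geometries gives a 25.0 kcal/mol barrier in electronic energy above the complex of the two partners at ωB97M-V/def2-TZVP//B3LYP-D3(BJ)/def2-SVP in the gas phase.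

Is there a pause anywhere in the bond changes? According to the computed bond orders, along the path the bonds change in one stage.

What remains is the far side of the top. The same three bonds are worth reading again there, with attention to which carbon now holds H9 and to how wide the gap between C8 and C9 still is: at 51% of the stretch of the path in which the bonds change the electronic energy at B3LYP-D3(BJ)/def2-SVP in the gas phase is 17.5 kcal/mol above the complex of the two partners, with C3-H9 at 1.13 Å (bond order 0.79), C8-C9 at 2.58 Å (0.59), C9-H9 at 1.77 Å (0.14).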